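The indole end stays the same on both sides of this step, and the molecule reads like this: `COc1c(OC)c(c2c(c1)c(-c1nc(N)[c:9]([c:8]([cH:10]1)-[c:3]1[c:6](cc(F)c[cH:2]1)[Cl:7])[C:5]#N)cn2C)OC`. That end has methoxy groups on its benzene ring, a methyl on the ring nitrogen, and a bond from its pyrrole ring to a pyridine ring. Both energies and geometries were produced by a neural network potential, OrbMol v2. The pyridine ring also holds an amino group beside its ring nitrogen, and C8 carries a second benzene ring, with a fluorine para to the bond C3-C8. That bond is the moving part: the fluorinated ring swings about it against the pyridine ring. No bond forms or breaks: this is a biaryl-type turn through the plane. Next to the axis, C6 bears a chlorine, C2 bears a hydrogen, C9 bears a cyano group and C10 bears a hydrogen.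

The drawing leaves a few things open. Which edge of the benzene ring passes which edge of the pyridine ring? How far do the ring planes turn on the way up? Which contacts are tightest at the top? Does the axis bond stretch? What does the passage cost, and do the two ends differ in energy?

Take the passage first. At the top of the barrier C6 faces C10 and C2 faces C9. The angle between the two ring planes reads 1° at the top of the barrier, against about 60° in the starting form and about 60° in the final form. At the top of the barrier the torsion angle C6-C3-C8-C9 comes to 179°.

Now the contacts. On the edge where C6 faces C10, the closest contact at the top of the barrier is Cl7···H10 at 2.23 Å. At the top of the barrier, where C2 meets C9, H2···C5 is down to 2.02 Å. The potential was trained to match ωB97M-V in def2-TZVPD.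

Then the skeleton around the axis. C3-C8 is 1.48 Å in the starting form, 1.51 Å at the top of the barrier and 1.49 Å in the final form. At the top of the barrier the angle C3-C8-C10 comes to 122°; it is 121° in the starting form and 121° in the final form.

Last come the energies. Barriers count from the starting minimum, as gas-phase electronic energy. The path to the other form climbs to a saddle point 12.5 kcal/mol above the start. One starting conformer stands behind the barrier. The end minus the start comes to 0.2 kcal/mol, and the two count as level. The passage with C6 facing C9 was not computed.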